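Look first at what the forecaster could see, and at what it could not. It had the structures, the bonds that change, the level and the medium, and it had no result of any calculation. You start from the same place, so put the drawing in front of you and read it as a class would. Here is the reaction: `COC(OC)[C@@H:7](C)[c:2]1[n:4][o:9][c:8](=O)[o:5]1>>COC(OC)[C@@H:7](C)[N:4]=[C:2]=[O:5].O=[C:8]=[O:9]`. As drawn, from left to right, this step is a loss of carbon dioxide from a dioxazolone to an isocyanate (the Lossen type).

What do you see on the left? The ring has five members. Going round it you meet C2, N4, O9, C8 and O5. C8 carries a carbonyl oxygen outside the ring. C2 carries C7, and C7 bears a hydrogen, a methyl group and a carbon with two methoxy groups.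

Now look to the right. C7 sits on N4, and C2 is bonded to N4 and O5 in the isocyanate. C8 and O9 leave with the carbonyl oxygen as carbon dioxide. So N4-O9, C8-O5 and C7-C2 break, and C7-N4 forms.

What would you say from this drawing alone? The forecaster reasoned that N4-O9 would be the weakest bond of the ring. It expected that bond to be stretched a good way at the transition state. The forecaster thought that C8-O5 would be stretched less. It reasoned that the gain from the departing carbon dioxide would pull that second bond open. It expected the shift of C7 from C2 to N4 to lag both. The forecaster judged that the transition state would be central overall. For the height of the barrier, the forecaster reasoned that the step would need moderate heating. It expected the acetal substituent on C7 to lower the barrier somewhat.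

You have the reasoning, so turn to the calculation. The level is ωB97X-D/def2-TZVP//B3LYP-D3(BJ)/def2-SVP in the gas phase and the energies are given in electronic energy, unless something else is named; a barrier is counted from the minimum at the reactant end of the path.

How high is the climb? The calculation gives a 42.8 kcal/mol barrier in electronic energy above the minimum at the reactant end of the path at ωB97X-D/def2-TZVP//B3LYP-D3(BJ)/def2-SVP in the gas phase. The blind forecast of 36.0 kcal/mol for the barrier in electronic energy above the minimum at the reactant end of the path at ωB97X-D/def2-TZVP//B3LYP-D3(BJ)/def2-SVP in the gas phase lies 6.8 kcal/mol under the calculated value. The step as a whole comes with a reaction energy of -43.5 kcal/mol in electronic energy between the minima at the two ends of the path at ωB97X-D/def2-TZVP//B3LYP-D3(BJ)/def2-SVP in the gas phase.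

What does the saddle point look like? It has a single imaginary frequency of 406i cm-1. Start with the nitrogen-oxygen bond, where the optimised structures have N4-O9 at 1.41 Å at the reactant end of the path and N4-O9 at 1.93 Å at the transition state. The forecast of 1.95 Å for N4-O9 is 0.02 Å longer than the calculated value and counts as a hit. Then take the ring carbon-oxygen bond, with C8-O5 at 1.39 Å at the reactant end of the path and C8-O5 at 2.19 Å at the transition state. The forecast of 1.75 Å for C8-O5 is 0.44 Å shorter than the calculated value.

And what happens around C7? The computed geometry has C7-C2 at 1.49 Å at the reactant end of the path and C7-C2 at 1.57 Å at the transition state. For the new bond you read C7-N4 at 2.21 Å, and then C7-N4 at 1.44 Å at the product end of the path.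

Which atoms take part in the motion across the saddle point? N4-O9 makes up 46% of the stretching of the four forming and breaking bonds in the imaginary mode, and C8-O5 makes up 37% of the stretching of the four forming and breaking bonds in the imaginary mode. C7-N4 makes up 14% of the stretching of the four forming and breaking bonds in the imaginary mode, and C7-C2 makes up 3% of the stretching of the four forming and breaking bonds in the imaginary mode.

What about the charges on the ring oxygens? Charges are IAO charges and bond orders are Wiberg bond orders in the IAO basis, at B3LYP-D3(BJ)/def2-SVP. At O5 you find a charge of -0.30 e on O5 at the reactant end of the path and a charge of -0.48 e on O5 at the transition state. At O9 you find a charge of -0.22 e on O9 at the reactant end of the path and a charge of -0.30 e on O9 at the transition state.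

Lengths are one measure, and bond orders are another. Elsewhere in the ring the saddle point has a C2-O5 bond order of 1.52 and an O9-C8 bond order of 1.69.

How far has each changing bond come? N4-O9 has made 65% of its change in bond order, and C8-O5 has made 83% of its change in bond order. C7-C2 has made 20% of its change in bond order, and C7-N4 has made 14% of its change in bond order. The four forming and breaking bonds have made 45% of their change in bond order on average, with a synchronicity of 0.58 at the transition state. Along the path the bonds change in one stage. The blind forecast that the transition state would be central holds: the transition state is central.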